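The reaction `COC(=O)c1ccc(/[N:6]=[C:4](\C)[O:9][C:5](C)=O)cc1>>COC(=O)c1ccc([N:6]([C:4](C)=[O:9])[C:5](C)=O)cc1` has its reacting atoms in a side chain on a benzene ring, and that ring carries a methyl ester group para to N6. The step drawn here, read from left to right, is a Mumm rearrangement. In the reactant `COC(=O)c1ccc(/[N:6]=[C:4](\C)[O:9][C:5](C)=O)cc1`, N6 is bonded to a ring carbon and joined by a double bond to C4. C4 carries a methyl group and O9, and O9 links it to C5. C5 is the carbonyl carbon of an acetyl group: it carries a methyl group and a doubly bonded oxygen atom that bears no label. O9 stands between C4 and C5 with two single bonds, and N6 has just two neighbours, the ring carbon and C4. No hydrogen stands on N6, C4, O9 or C5. Four bonds change between the labelled atoms. N6-C5 forms and O9-C5 breaks, so the acetyl group of C5 leaves O9 and comes to stand on N6. C4-O9 rises to a double bond, and C4-N6 drops to a single bond. The methyl group on C4, the methyl group and carbonyl oxygen on C5, the ester group and the ring stand as drawn on both sides of the arrow. In the product `COC(=O)c1ccc([N:6]([C:4](C)=[O:9])[C:5](C)=O)cc1`, N6 bears the ring and two acetyl groups, one built on C4 with O9 as its carbonyl oxygen, the other on C5. Electronic energies in the gas phase, barriers from the reactant at its lowest located minimum; both levels on geometries from B3LYP-D3(BJ)/def2-SVP. From B3LYP/def2-SVP to B3LYP-D3(BJ)/def2-SVP this step's barrier goes from 18.8 kcal/mol to 17.8 kcal/mol: by -1.0 kcal/mol. For that change the class's median is -0.9 kcal/mol over 52 steps computed alike; eight of ten lie between -1.8 kcal/mol and +0.3 kcal/mol; this step lies inside that span. In eight of ten or more of these steps the class's median, added to the barrier at B3LYP/def2-SVP, gave the barrier at B3LYP-D3(BJ)/def2-SVP to within 1.2 kcal/mol: on a next step of the class computed alike allow for that much. For this step the sum is 17.9 kcal/mol and the barrier at B3LYP-D3(BJ)/def2-SVP 17.8 kcal/mol: 0.1 kcal/mol apart, within the allowance; without the median added the miss is 1.0 kcal/mol; this step is one of the 52 steps counted.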